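Take the bonds: in `Clc1ccc([C:4]#[N+:8][S-:7])cc1.CC(=O)[C:1]#[CH:2]>>CC(=O)[c:1]1[c:4](-c2ccc(Cl)cc2)[n:8][s:7][cH:2]1` you have to make C4-C1 and S7-C2, and nothing breaks outright. C4-N8 and C1-C2 are drawn as triple bonds on the left, and on the right both stand in the new ring. That new ring of the product holds five atoms: three carbons, a nitrogen and a sulfur. Which atoms meet? C4, which carries the chlorophenyl ring, joins C1, which carries the acetyl group, and S7 joins the terminal carbon C2.

The step drawn here, read from left to right, is a 1,3-dipolar cycloaddition of a nitrile sulfide to an alkyne.

Now the questions. How high is the barrier of this one saddle point? In which kind of energy do you quote it, and from which zero do you count it?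

Let us fix a convention. The level is ωB97M-V/def2-TZVP//B3LYP-D3(BJ)/def2-SVP in the gas phase and the energies are given in electronic energy, unless something else is named; a barrier is counted from the separated molecules. For this saddle point the calculation gives a 4.4 kcal/mol barrier in electronic energy above the separated molecules at ωB97M-V/def2-TZVP//B3LYP-D3(BJ)/def2-SVP in the gas phase.

Now walk through the kinds of energy, beginning from that bare electronic energy. What does the zero-point energy do? Here the saddle point has a 5.0 kcal/mol barrier in electronic energy with zero-point energy above the separated molecules at ωB97M-V/def2-TZVP//B3LYP-D3(BJ)/def2-SVP in the gas phase. And enthalpy? You get a 4.8 kcal/mol barrier in enthalpy above the separated molecules at ωB97M-V/def2-TZVP//B3LYP-D3(BJ)/def2-SVP in the gas phase. What about free energy? The saddle point now stands at a 17.2 kcal/mol barrier in free energy (harmonic, 1 atm) above the separated molecules at ωB97M-V/def2-TZVP//B3LYP-D3(BJ)/def2-SVP in the gas phase. Another treatment of the low modes gives an 18.1 kcal/mol barrier in free energy (low modes after Grimme, 1 atm) above the separated molecules at ωB97M-V/def2-TZVP//B3LYP-D3(BJ)/def2-SVP in the gas phase.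

What remains is the standard state. A standard state is the reference concentration, for a dissolved species a molar one, at which a free energy is quoted. With that reference the harmonic treatment gives a 15.3 kcal/mol barrier in free energy (harmonic, 1 M) above the separated molecules at ωB97M-V/def2-TZVP//B3LYP-D3(BJ)/def2-SVP in the gas phase. The low-mode treatment comes to a 16.2 kcal/mol barrier in free energy (low modes after Grimme, 1 M) above the separated molecules at ωB97M-V/def2-TZVP//B3LYP-D3(BJ)/def2-SVP in the gas phase.

Up to here every count began at the separated molecules. Where else can you begin? The two partners form a complex, and that minimum is a zero of its own. Counted from there, the saddle point has a 12.3 kcal/mol barrier in electronic energy above the complex of the two partners at ωB97M-V/def2-TZVP//B3LYP-D3(BJ)/def2-SVP in the gas phase. The free-energy count from the complex comes to a 13.8 kcal/mol barrier in free energy (harmonic, 1 atm) above the complex of the two partners at ωB97M-V/def2-TZVP//B3LYP-D3(BJ)/def2-SVP in the gas phase.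

How far apart do the two zeros lie? Counted from the complex of the two partners the barrier in electronic energy at B3LYP-D3(BJ)/def2-SVP in the gas phase is 9.6 kcal/mol higher than counted from the separated molecules. Keep basis-set superposition in mind: with a double-zeta basis, partners that sit close use each other's basis functions, so the complex and the saddle point both come out a few kcal/mol too low relative to the separated molecules.

Where does the step lead? The step shows a -71.1 kcal/mol reaction energy in electronic energy between the minima at the two ends of the path at B3LYP-D3(BJ)/def2-SVP in the gas phase. The path has a -80.6 kcal/mol reaction energy in electronic energy between the minima at the two ends of the path at ωB97M-V/def2-TZVP//B3LYP-D3(BJ)/def2-SVP in the gas phase.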